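How far along its path does the saddle point of this step lie, and where does that place the step among the others of its class?

At the reactant end of the path, before any bond has started to change, the molecule is an open chain, and the reaction as drawn is `COC/[C:9](=[N:5]\C)[C:3](C)=[N+:1]=[N-:8]>>COC[c:9]1[n:5](C)[n:8][n:1][c:3]1C`. The step drawn here, read from left to right, is a ring closure of an alpha-diazoimine to a 1,2,3-triazole.

The reactant holds no ring. Its chain of heavy atoms runs from the methyl group on N5 through N5 to C9, on to C3, and then through N1 to N8, where it ends. C9 is the imine carbon: it has a double bond to N5, a single bond to C3, and a methoxymethyl group as its third neighbour. N5 is the imine nitrogen and carries a methyl group. C3 carries another methyl group and has a double bond to N1. N1 and N8 make up the diazo group. N1 bears the formal positive charge and N8 the formal negative charge, and N8 is the terminal atom of the chain, with no substituent on it.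

The product is drawn with no formal charges. It holds a five-membered ring of two carbon atoms and three nitrogen atoms, and the three nitrogen atoms stand next to one another. All three groups stay on the atoms that carried them in the reactant: the methoxymethyl group on C9, one methyl group on N5 and the other on C3.

Reading the two structures side by side gives the account of the step. One new bond forms, N5-N8, and it closes the ring. No bond breaks, since every link of the reactant's chain is still present in the product. N5-C9 drops to a single bond. C9-C3 gains double-bond character, and C3-N1 drops to a single bond. N5 ends with three neighbours: its methyl group, C9 and N8. N8 ends with two neighbours, N1 and N5. A path runs from the saddle point down to both of these structures, and the bond changes named here can be read along it.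

At B3LYP-D3(BJ)/def2-SVP in the gas phase: electronic energies, counted from the minimum at the reactant end of the path; a bond's progress is the share made of its change in Wiberg bond order between the path's two ends. This step's barrier is 5.4 kcal/mol and its reaction energy -28.1 kcal/mol. The saddle point has N5-N8 at 2.34 Å (bond order 0.27). The 54 steps of its class, computed alike, have a median of 20% for how far the forming bond has come at the saddle point, and eight of ten lie between 16% and 23%; here it is 17%: this step lies at the lower edge of that span. These steps split at their median reaction energy, -22.4 kcal/mol: the more downhill half has its saddle points at a median of 19%, the other half at 21%: in this class the bonds have come less far at the saddle points of the more downhill steps; this step is of the more downhill half. Taken class by class, 87 classes computed alike: the classes' saddle points lie at a median of 27% in the third with the most downhill median reaction energies (-107.9 kcal/mol to -31.5 kcal/mol), 39% in the middle third, 51% in the third at the uphill end (-9.5 kcal/mol to +39.7 kcal/mol); this step's class, at -22.4 kcal/mol, belongs to the middle third; for related steps textbooks know this direction, the more downhill the earlier the saddle point, as the Hammond postulate.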